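`CO[C:2](=[O:5])[CH-:4][N+:6]#[C:3]c1ccc(F)cc1>>CO[c:2]1[o:5][c:3](-c2ccc(F)cc2)[n:6][cH:4]1`

`CO[C:2](=[O:5])[CH-:4][N+:6]#[C:3]c1cccnc1>>CO[c:2]1[o:5][c:3](-c2cccnc2)[n:6][cH:4]1`

The pair shown is made of two reactions of a single class: each time, from left to right as drawn, a ring closure of a C-acyl nitrile ylide to an oxazole.

The single change between the two structures is the group on C3: the 4-fluorophenyl member carries a 4-fluorophenyl group there, the 3-pyridyl member a 3-pyridyl group. On the left-hand side of each reaction stands an open chain. A methyl ester group has its carbon C2 double-bonded to O5 and single-bonded to C4, a carbon with one hydrogen and a formal negative charge. C4 is attached to N6, which bears a formal positive charge and is triple-bonded to C3. On the right-hand side of each reaction stands an oxazole, a five-membered ring of three carbons, one nitrogen and one oxygen. The ring runs through O5, C2, C4, N6 and C3. The new bond is C3-O5, which closes the ring. C2-O5 drops to a single bond, C3-N6 drops to a double bond, and C4-C2 rises to a double bond. The formal charges on C4 and N6 are gone. On both sides of both reactions the changed group stands on C3, bound directly to an atom whose bonds change. Within the group, the fluorine lies para to the ring carbon bound to C3 and the ring nitrogen lies meta to that carbon, each further off from the atoms whose bonds change.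

For both members the reaction energy is taken between the reactant and the product, each at its lowest located minimum, right-hand side less left-hand side; a difference of 1.0 kcal/mol or less is too close to call; above that, the lower reaction energy is the more negative or less positive one; the structures of reactants and products were optimised once, in the gas phase, and both media use them; the reaction energies compared are electronic ones, from the single level B3LYP-D3(BJ)/def2-SVP. In the gas phase the 4-fluorophenyl member shows a reaction energy of -24.0 kcal/mol, the 3-pyridyl member one of -24.4 kcal/mol: too close to call, the difference being 0.4 kcal/mol. For the reaction energy in a conductor-like polarizable continuum model of acetonitrile the calculation returns -23.1 kcal/mol for the 4-fluorophenyl member and -24.5 kcal/mol for the 3-pyridyl member; the difference comes to 1.4 kcal/mol, and the lower value belongs to the 3-pyridyl member. The 3-pyridyl member's reaction energy less the 4-fluorophenyl member's equals the energy of an exchange on paper, in which the 3-pyridyl member's reaction runs forwards and the 4-fluorophenyl member's backwards. The 4-fluorophenyl member's reaction energy shifts by +0.9 kcal/mol between the gas phase and the conductor-like model of acetonitrile; the 3-pyridyl member's shifts by -0.1 kcal/mol; the difference was -0.4 kcal/mol and becomes -1.4 kcal/mol: a change of 1.0 kcal/mol. From 41 reactions of this class 40 pairs were formed and counted: by size, reaction energies shift by 1.2 kcal/mol in the median and differences change by 0.6 kcal/mol; eight in ten differences change by no more than 0.8 kcal/mol; of 29 pairs with a lower member in the gas phase, that member is still the lower in the conductor-like model of acetonitrile in 26, the other one in none, and the call is too close in 3; this pair was itself counted for the class. For one more pair from the class, the difference in the gas phase serves as the estimate in the conductor-like model of acetonitrile, to within 0.8 kcal/mol eight times out of ten; the lower member stays the lower in 26 of 29 pairs that can be ranked; for a single reaction energy the median shift is 1.2 kcal/mol: at least twice a difference's 0.6 kcal/mol; what is measured is the change of medium, not the error of the continuum model. For this pair the rule is off by 1.0 kcal/mol, a miss outside the 0.8 kcal/mol that covers eight pairs in ten; the call is too close in the gas phase; in the conductor-like model of acetonitrile the lower reaction energy belongs to the 3-pyridyl member.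

How often such an estimate holds was counted on some computed cases of the class; for further cases it may hold less often.

B3LYP-D3(BJ)/def2-SVP puts the gas-phase reaction energies too high: on the same geometries ωB97M-V/def2-TZVP gives -30.7 kcal/mol for the 4-fluorophenyl member and -31.5 kcal/mol for the 3-pyridyl member.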